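The bonds to make and break can be read straight from the drawn reaction: `C[C:6]1=[C:9](Br)[C@H:3]2CC[C@@H:7]1[C:4]2=[O:5]>>C[C:6]1=[CH:7]CC[CH:3]=[C:9]1Br.[C-:4]#[O+:5]`. Two single bonds have to break, C3-C4 and C7-C4, and both sit at the same carbon, C4, the carbonyl carbon. No new pair of atoms gets joined anywhere in this step. Everything else is a reshuffling of bonds that already exist. C3-C9 rises to a double bond, C6-C7 rises to a double bond, and C9-C6 drops to a single bond. C4-O5 starts as the double bond of the ketone and ends as the triple bond drawn in `[C-]#[O+]`, carbon monoxide.

Now look at what carries those atoms. The reactant `C[C:6]1=[C:9](Br)[C@H:3]2CC[C@@H:7]1[C:4]2=[O:5]` is a bicyclic ketone with seven ring carbons. C3 and C7 are the bridgeheads, and three bridges run between them: C4 alone with its oxygen, the two-carbon alkene bridge of C9 and C6, and an unlabelled bridge of two methylene groups. C9 bears the bromine and C6 the methyl group. Take out the one-carbon bridge and a six-membered ring remains, made of C3, C9, C6, C7 and the two methylene carbons. That ring is already there in the reactant, and it is the ring of the product, the diene `C[C:6]1=[CH:7]CC[CH:3]=[C:9]1Br`. In the diene the two double bonds are C3-C9 and C6-C7, joined through C9-C6, with the bromine and the methyl group on neighbouring carbons. One molecule gives two. What a synthetic chemist wants from this drawing is one figure: how high is the barrier to pulling C4 out of the ring system?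

Each number in a solvent rests on single points at the gas-phase geometries, in electronic energy at B3LYP-D3(BJ)/def2-SVP, and is set against the gas phase; the barrier is counted from the minimum at the reactant end of the path; up to 0.5 kcal/mol counts as about the same. The calculation gives this step a barrier of 35.6 kcal/mol in the gas phase. C4 leaves with O5 attached, and the six-membered ring stays whole. Acetonitrile raises the barrier by 1.6 kcal/mol in the conductor-like model and raises it by 2.8 kcal/mol in SMD. Toluene raises the barrier by 0.9 kcal/mol in the conductor-like model and raises it by 2.1 kcal/mol in SMD. In the conductor-like model the barrier comes out 0.7 kcal/mol higher in acetonitrile than in toluene. By charge is meant the IAO charge. The labelled atoms are the bridgehead carbons C3 and C7, the carbonyl carbon C4 with its oxygen O5, and the alkene carbons C6 and C9; at them C3-C4 and C7-C4 break, C3-C9 and C6-C7 rise to double bonds, C9-C6 drops to a single bond, and C4-O5 ends as a triple bond. At the transition state the labelled atoms bear 0.43 e less charge, signs aside, than at the reactant end of the path. Take 100 steps computed alike whose labelled atoms bear over 0.10 e less charge, signs aside, at the transition state: acetonitrile in the conductor-like model lowers the barrier in 31 of them, leaves it about the same in 36 and raises it in 33; this step is among the 33 with the higher barrier; in SMD acetonitrile raises this step's barrier.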